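`CNC(=O)[CH2:8][CH2:7][O:5][C:1](SC)=[S:3]`

The ring of atoms in which the bonds change has six members, H8, C8, C7, O5, C1 and S3, and all but the hydrogen carry these labels in the step as drawn: `CNC(=O)[CH2:8][CH2:7][O:5][C:1](SC)=[S:3]>>CNC(=O)[CH:8]=[CH2:7].CS[C:1](=[O:5])[SH:3]`. The step drawn here, read from left to right, is a Chugaev elimination.

The reactant, `CNC(=O)[CH2:8][CH2:7][O:5][C:1](=[S:3])SC`, is a methylamide whose carbonyl carbon is bonded to C8, with C7 next along the chain and O5 on C7. O5 links that chain to C1, the carbon that carries a double bond to S3 and a methylthio group. H8 is one of the two hydrogens on C8. The product side holds two molecules. One, `[CH2:7]=[CH:8]C(=O)NC`, is the unsaturated amide, with C8 and C7 as its alkene carbons. The other, `CS[C:1](=[O:5])[SH:3]`, contains C1, O5, S3 and H8, and its methylthio group stands on C1. H8-S3 is the new bond. H8-C8 breaks, and C7-O5 breaks. C8-C7 rises to a double bond. O5-C1 rises to a double bond, and C1-S3 drops to a single bond. C8 carries the amide carbonyl group, and the new double bond stands directly beside it. The transition state is s-cis: the oxygen of that carbonyl group lies on the same side of its bond to C8 as the forming double bond C8-C7.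

Each reaction energy is the difference between the separate, relaxed molecules of the two sides: what the product side has, less what the reactant side has; energies, geometries and harmonic frequencies alike come from B3LYP-D3(BJ)/def2-SVP, gas phase; the class is one in which one molecule becomes two. The electronic reaction energy of this step, 16.6 kcal/mol, becomes 11.0 kcal/mol with zero-point energy: the correction amounts to -5.6 kcal/mol. Splitting one molecule into two turns some vibrations into free motion; each vibration holds zero-point energy even at absolute zero, and the product side carries less of that energy. Leaving the class aside and counting all 8,144 computed steps in which one molecule becomes two, none larger than 24 non-hydrogen atoms, the corrections centre on a median of -3.8 kcal/mol, with four in five between -5.0 kcal/mol and -2.4 kcal/mol; where no class is known, take 3.8 kcal/mol off the electronic reaction energy and keep a margin of 1.4 kcal/mol. Counting this class alone, 152 steps give a median correction of -5.0 kcal/mol, four in five between -5.5 kcal/mol and -4.5 kcal/mol; this step's own correction lies under that range. The reaction energy with zero-point energy of a further step of this class is estimated by its electronic reaction energy less 5.0 kcal/mol, the margin being 0.5 kcal/mol, as far as that range reaches from the median; such a margin covers the correction alone and says nothing of how accurate either reaction energy is. On this step, by the count of molecules alone, 16.6 kcal/mol less 3.8 kcal/mol gives 12.8 kcal/mol, 1.8 kcal/mol from the computed 11.0 kcal/mol: outside the count's margin of 1.4 kcal/mol. The class's rule yields 16.6 kcal/mol less 5.0 kcal/mol, that is 11.6 kcal/mol, and leaves 0.6 kcal/mol to the computed 11.0 kcal/mol: outside the class's margin of 0.5 kcal/mol; on this step the class's rule is the closer of the two.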